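Before any number is trusted, the bonds have to be named. In `C=[C:9]([O:4][NH:5]C)[C:1](N)=O` the bond C1-C9 breaks, the bond N5-H5 breaks, and the bond C1-H5 forms. The whole step is `C=[C:9]([O:4][NH:5]C)[C:1](N)=O>>C=[C-:9]/[O+:4]=[N:5]/C.N[CH:1]=O`.

What do the drawn structures say? C9 carries three things: a methylene end, the oxygen O4, and the amide carbon C1. O4 is bonded to N5, and N5 holds a methyl group and the hydrogen H5. H5 travels from N5 to C1, and C1 departs from C9 with its amino group and its carbonyl oxygen. One reactant gives two products. The fragment `NC=O` is neutral as drawn. The other, `C=[C-:9]/[O+:4]=[N:5]/C`, is drawn with a negative formal charge on C9 and a positive formal charge on O4, next to a double bond between O4 and N5.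

What has to be settled before an energy means anything? The convention: barriers are counted from the minimum at the reactant end of the path; unless something else is named they are given in electronic energy, in the gas phase, at B3LYP-D3(BJ)/def2-SVP. The saddle point and the minima on both sides were optimised at B3LYP-D3(BJ)/def2-SVP, and every other level named below is a single point on those geometries.

How high is the barrier at the geometry's own level? The search for the saddle point ends with a barrier in electronic energy above the minimum at the reactant end of the path at B3LYP-D3(BJ)/def2-SVP in the gas phase that comes to 87.9 kcal/mol. What stands there once the dispersion term is left out? The single points yield a barrier in electronic energy above the minimum at the reactant end of the path at B3LYP/def2-SVP//B3LYP-D3(BJ)/def2-SVP in the gas phase that comes to 87.6 kcal/mol. What does the next level say of the same climb? Here the calculation gives a barrier in electronic energy above the minimum at the reactant end of the path at M06-2X/def2-TZVP//B3LYP-D3(BJ)/def2-SVP in the gas phase that comes to 95.2 kcal/mol. And the remaining level? It returns a barrier in electronic energy above the minimum at the reactant end of the path at ωB97M-V/def2-TZVP//B3LYP-D3(BJ)/def2-SVP in the gas phase that comes to 94.8 kcal/mol.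

A sceptic then asks where the path ends. At the geometry's own level the step has a reaction energy of 76.9 kcal/mol in electronic energy between the minima at the two ends of the path at B3LYP-D3(BJ)/def2-SVP in the gas phase. The same method taken bare of its dispersion term leads to a reaction energy of 75.8 kcal/mol in electronic energy between the minima at the two ends of the path at B3LYP/def2-SVP//B3LYP-D3(BJ)/def2-SVP in the gas phase. The third level in the row has a reaction energy of 79.9 kcal/mol in electronic energy between the minima at the two ends of the path at M06-2X/def2-TZVP//B3LYP-D3(BJ)/def2-SVP in the gas phase. The fourth has a reaction energy of 79.9 kcal/mol in electronic energy between the minima at the two ends of the path at ωB97M-V/def2-TZVP//B3LYP-D3(BJ)/def2-SVP in the gas phase.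

Now the differences in the barrier, each held against the level of the geometry. As for dispersion, at B3LYP-D3(BJ)/def2-SVP, in electronic energy, the D3(BJ) dispersion term moves the barrier, counted from the minimum at the reactant end of the path, by 0.3 kcal/mol, which counts as about the same. Next in the row, set against B3LYP-D3(BJ)/def2-SVP, M06-2X/def2-TZVP//B3LYP-D3(BJ)/def2-SVP raises the barrier, counted from the minimum at the reactant end of the path, by 7.3 kcal/mol, both in electronic energy in the gas phase. For the fourth level, set against B3LYP-D3(BJ)/def2-SVP, ωB97M-V/def2-TZVP//B3LYP-D3(BJ)/def2-SVP raises the barrier, counted from the minimum at the reactant end of the path, by 6.9 kcal/mol, both in electronic energy in the gas phase.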